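Let us put the two partners on the board, `N[C:5](=O)[O:4]O` and `C[CH2:7][CH3:3]`. In the left-hand molecule C5 carries an amino group and a doubly bonded oxygen, and its remaining bond goes to O4, which is bonded to one further oxygen. The right-hand molecule is propane. C7 is its central carbon, with H7 on it and a methyl group on each side, and C3 is the carbon of one of those methyl groups, with H3 on it.

Now the fork. We draw channel 1 as `N[C:5](=O)[O:4]O.C[CH2:7][CH3:3]>>C[CH:7]=[CH2:3].N[CH:5]=O.O[OH:4]`. Here H3-C5 and H7-O4 form, C3-H3, C7-H7 and C5-O4 break, and C7-C3 rises to a double bond. Three molecules stand on the product side: `[CH2:3]=[CH:7]C`, `N[CH:5]=O` and `O[OH:4]`. The reacting atoms C3, H3, C5, O4, H7 and C7 form a ring of six atoms at the saddle point.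

We draw channel 2 as `N[C:5](=O)[O:4]O.C[CH2:7]C>>C[CH:7](C)[C:5](N)=O.O[OH:4]`. Here C7-C5 and H7-O4 form, while C7-H7 and C5-O4 break. Two molecules stand on the product side, `C[CH:7](C)[C:5](N)=O` and `O[OH:4]`. The reacting atoms C7, H7, O4 and C5 form a ring of four atoms at the saddle point.

So the two channels have three changes in common: H7-O4 forms, and C7-H7 and C5-O4 break. They part at C5, where the new bond is H3-C5 in channel 1 and C7-C5 in channel 2.

What would one expect from these two rings alone? The forecaster reasoned that six atoms would give the two moving hydrogens room for reasonably linear transfers. The forecaster reasoned that four atoms would force H7 to transfer at a strongly bent angle. It also expected poor overlap for the new carbon-carbon bond at C5, formed on the same side as the departing oxygen. The forecaster judged that the extra stability of the channel 2 products would do little to relieve that ring. The forecaster expected that channel 1 would have the lower barrier and that the cramped ring of channel 2 would open a gap between them.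

What follows is electronic energy at B3LYP-D3/TZVP in the gas phase wherever nothing else is named, with each barrier counted from the separate reactants, each as the data set optimised it on its own. The energies are the RGD1 data set's own, at B3LYP-D3/TZVP; the set assigned each saddle point to its reaction with a trained classifier and reports no path followed from any of them at a DFT level; bond orders and charges are ours, at B3LYP-D3(BJ)/def2-SVP on the data set's geometries. The blind forecast that channel 1 would have the lower barrier does not hold: the barrier in electronic energy at B3LYP-D3/TZVP in the gas phase (above the separate reactants, each as the data set optimised it on its own) on channel 1, 84.5 kcal/mol, is higher than that on channel 2, 75.4 kcal/mol. The blind forecast of 12.0 kcal/mol for the gap by which channel 1 would lie below the other, both barriers taken in electronic energy at B3LYP-D3/TZVP in the gas phase (above the separate reactants, each as the data set optimised it on its own), came out 21.1 kcal/mol too large.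

Let us look inside the rings, and we take channel 1 next. Its ring of six atoms shows 1.22 Å for H3-C5 and 1.48 Å for H7-O4 and 1.48 Å for C3-H3 and 1.21 Å for C7-H7 and 2.01 Å for C5-O4 at the transition state of channel 1. The two carbon-hydrogen bonds that break differ there: C7-H7 at the transition state of channel 1, 1.21 Å, is shorter than C3-H3, 1.48 Å. To say how far each bond has changed we need a measure: the bond orders are of Wiberg's kind, in the IAO basis, at B3LYP-D3(BJ)/def2-SVP on the data set's geometries. Around H3: H3-C5 has made 68% of its change in bond order at the transition state of channel 1, and C3-H3 has made 66% of its change in bond order. Around H7: H7-O4 has made 31% of its change in bond order, and C7-H7 has made 36% of its change in bond order. At C5, the bond that breaks: C5-O4 has made 67% of its change in bond order. Setting the two bonds at H7 side by side: at the transition state of channel 1, C7-H7 and H7-O4 are about equally far along. The two bonds at C5 compare like this: at the transition state of channel 1, H3-C5 and C5-O4 are about equally far along.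

Now the ring of four atoms. Channel 2 has 2.04 Å for C7-C5 and 1.39 Å for H7-O4 and 1.35 Å for C7-H7 and 1.99 Å for C5-O4 at the transition state of channel 2. For the two bonds at C7: C7-C5 has made 36% of its change in bond order, and C7-H7 has made 62% of its change in bond order. For the remaining two: H7-O4 has made 29% of its change in bond order, and C5-O4 has made 72% of its change in bond order. Looking at H7 alone: at the transition state of channel 2, C7-H7 is further along than H7-O4. Looking at C5 alone: at the transition state of channel 2, C7-C5 is less advanced than C5-O4.

Both saddle points can now stand side by side on the board. The transition state is central in both channels.

And what of the two product sides? The reaction energy in electronic energy at B3LYP-D3/TZVP in the gas phase (between the molecules of the two sides, each as the data set optimised it on its own) on channel 1, 33.7 kcal/mol, is higher than that on channel 2, 6.8 kcal/mol.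

Now the two barriers as a pair. The barrier in electronic energy at B3LYP-D3/TZVP in the gas phase (above the separate reactants, each as the data set optimised it on its own) of channel 2 lies 9.1 kcal/mol below that of channel 1. No winner is named among these channels: the data set holds further channels from this reactant that are not told here.

Where can the two saddle points be compared bond for bond? The forming bond they share is H7-O4. H7-O4 at the transition state of channel 1, 1.48 Å, is longer than that bond at the transition state of channel 2, 1.39 Å. On the bond order of that same bond: the share of its change in bond order that H7-O4 has made at the transition state of channel 1, 31%, and that at the transition state of channel 2, 29%, are about the same.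

Does the H7-O4 distance at the transition state go along with the barrier here?

In this pair the lower barrier in electronic energy at B3LYP-D3/TZVP in the gas phase goes with the shorter H7-O4 distance at the transition state.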